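`C/[N:1]=[N+:7](\C)[N-:5]c1ccc(F)cc1.FC(F)(F)[C:3]#[CH:6]`

The ring of atoms in which the bonds change takes in N1, N7 and N5 of one molecule and C3 and C6 of the other; at the saddle point of the reaction `C/[N:1]=[N+:7](\C)[N-:5]c1ccc(F)cc1.FC(F)(F)[C:3]#[CH:6]>>C[N:1]1[N:7](C)[N:5](c2ccc(F)cc2)[C:3](C(F)(F)F)=[CH:6]1` these reacting atoms form a ring of five atoms.

The step drawn here, read from left to right, is a 1,3-dipolar cycloaddition of an azimine to an alkyne.

What does the nitrogen chain bring to that ring? In `C/[N:1]=[N+:7](\C)[N-:5]c1ccc(F)cc1` the three nitrogens run in a row: N1, N7, N5. N1 is joined to N7 by a double bond and carries a methyl group. N7, the middle atom, bears the formal positive charge and a methyl group of its own. N5, at the other end of the chain, bears the formal negative charge and a phenyl ring with a fluorine para to the point of attachment.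

What does the alkyne bring? In `FC(F)(F)[C:3]#[CH:6]` a triple bond joins C3 and C6. C3 carries the trifluoromethyl group, and C6 carries one hydrogen atom.

Which bonds are new? Two bonds form, one at each end of the nitrogen chain. N1-C6 forms between the methyl-bearing end and the hydrogen-bearing carbon. N5-C3 forms between the aryl-bearing end and the carbon with the trifluoromethyl group.

What becomes of the bonds already there? No bond breaks in the drawn reaction. N1-N7 drops to a single bond. The triple bond between C3 and C6 ends as a double bond. A single line joins N7 and N5 on both sides of the drawing, and the formal charges of the azimine are gone from the product.

What stands on the reacting atoms at the end? In `C[N:1]1[N:7](C)[N:5](c2ccc(F)cc2)[C:3](C(F)(F)F)=[CH:6]1` N1 is bonded to N7 and C6, N5 to N7 and C3, and C3 to C6 by the double bond. Each of these atoms bears one group: N1 and N7 their methyl groups, N5 the fluorinated aryl group, C3 the trifluoromethyl group and C6 its hydrogen atom.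

How far a bond has come means the share that it has made of its change in Wiberg bond order between the path's two ends; energies are electronic, at B3LYP-D3(BJ)/def2-SVP, in the gas phase, counted from the complex of the two partners. 13.9 kcal/mol is the barrier, -60.3 kcal/mol the reaction energy. The saddle point in numbers: N1-C6 2.00 Å (bond order 0.40) and N5-C3 2.34 Å (bond order 0.24).

At the saddle point the two forming bonds have come 29% of their way on the mean; its class, 158 steps computed alike, has a median of 30%, with eight of ten from 28% to 32%: this step lies at the lower edge of that span, within a point of its end. Cut in two at their median reaction energy, -51.5 kcal/mol, these steps stand so: the more downhill half has its saddle points at a median of 29%, the other half at 30%: within a point of each other: in this class the two halves do not part; this step is of the more downhill half. Its class beside two others computed alike, in the order of their median reaction energies; each gives that median and the median of how far the bonds have come at the saddle points: this step's own class, 158 steps: -51.5 kcal/mol, 30%; 142 steps of the kind a loss of carbon dioxide from a beta-lactone ([2+2] cycloreversion to an alkene): -14.7 kcal/mol, 59%; 152 steps of the kind a [1,5]-sigmatropic shift of a silyl group around a cyclopentadiene ring: +1.4 kcal/mol, 51%. Within 2 points of the median of this step's class: there lie eight of ten or more of its steps, and so much a next step of the class has to allow for.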